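The bonds to make and break can be read off `F[B-:1](F)([CH2:7][CH:8]=[CH2:2])[N+:6](CC1OCCO1)=[CH2:3]>>F[B:1](F)[N:6](CC1OCCO1)[CH2:3][CH2:2][CH:8]=[CH2:7]`: C2-C3 forms and C7-B1 breaks. The step drawn here, read from left to right, is a transfer of the allyl group from boron to the imine carbon within the adduct of an allylborane with an imine, over a ring of six, giving an aminoborane. In the reactant, B1 carries a formal negative charge and N6 a formal positive one, and these two atoms are joined. B1 also bears two fluorines and the allyl group, which is tied on through its methylene carbon C7. From C7 a single bond leads to the middle carbon C8, and C8 is double-bonded to the methylene end C2. N6 is double-bonded to C3, a plain methylene carbon, and it also carries a side chain: one methylene carbon leading to a five-membered ring with two oxygens, a cyclic acetal. The new bond joins C2, the outer end of the allyl group, to the imine carbon C3. C8-C7 rises to a double bond, while C2-C8 and N6-C3 each drop to a single bond. The product has a four-carbon chain on N6, attached through C3 and ending in the new alkene at C7, and its B1 bears just the two fluorines and N6, with both formal charges gone. In the calculation the reacting atoms B1, C7, C8, C2, C3 and N6 form a ring of six at the saddle point, and its shape is a boat. B3LYP-D3(BJ)/def2-SVP for energies, geometries and harmonic frequencies alike, an ideal gas at 298.15 K and 1 atm; in this class one molecule passes through the saddle point, and barriers count from the reactant at its lowest located minimum. To the electronic barrier are added the changes in zero-point energy and thermal enthalpy and the entropy term, which is minus the temperature times the change in entropy. A correction of +2.3 kcal/mol leads from this step's barrier of 11.2 kcal/mol in electronic energy to 13.5 kcal/mol in free energy. 192 of this class's steps give a median correction of +1.6 kcal/mol; their middle four fifths span +1.0 kcal/mol to +2.4 kcal/mol; the step told here lies inside that range. Once 1.6 kcal/mol was added, the electronic barrier came within the margin, 0.8 kcal/mol, of the barrier in free energy in at least four of five counted steps; estimate a further step likewise. Here: 12.8 kcal/mol by the sum, 13.5 kcal/mol by the calculation: 0.7 kcal/mol apart, inside the margin.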